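I start from the drawing: `C1CC1[C:9]([CH:3]=[CH2:2])=[CH2:6].O=C[C:7](F)=[CH2:1]>>O=C[C@@:7]1(F)[CH2:2][CH:3]=[C:9](C2CC2)[CH2:6][CH2:1]1`. C7 carries a fluorine and a formyl group. C1 beside it is a bare methylene end. C9 carries the cyclopropyl ring, and its neighbours are C3 and the methylene end C6. C2 is the other methylene end, bonded to C3. C2-C7 forms and C6-C1 forms, so a ring of six atoms closes. C3-C9 rises to a double bond. C2-C3, C9-C6 and C7-C1 each drop to a single bond.

The step drawn here, read from left to right, is a Diels-Alder reaction.

Now, how high is the climb? The forecaster reasoned that the formyl group and the fluorine would activate the dienophile. It thought the cyclopropyl group would be a mild donor. The forecaster mistakenly judged that joining C2 to C7 and C6 to C1 would be the less favoured pairing, though this is the normally favoured "para" one, and on that mistaken premise it expected the pairing to add to the barrier. The forecaster reasoned that trading two pi bonds for two sigma bonds should make the step strongly downhill.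

I need a frame before any number: here the level is ωB97M-V/def2-TZVP//B3LYP-D3(BJ)/def2-SVP in the gas phase, energies are told in electronic energy and a barrier is measured from the separated molecules, save where something else is named. The transition state computed for this step is the exo one; the endo one lies lower in energy. The calculation finds a 16.2 kcal/mol barrier in electronic energy above the separated molecules at ωB97M-V/def2-TZVP//B3LYP-D3(BJ)/def2-SVP in the gas phase. For the climb, the blind forecast of 18.5 kcal/mol for the barrier in electronic energy above the separated molecules at ωB97M-V/def2-TZVP//B3LYP-D3(BJ)/def2-SVP in the gas phase proved 2.3 kcal/mol too high.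

I commit to that value as my base and change the kind of energy one term at a time. With zero-point energy I land on a 17.9 kcal/mol barrier in electronic energy with zero-point energy above the separated molecules at ωB97M-V/def2-TZVP//B3LYP-D3(BJ)/def2-SVP in the gas phase. Going from electronic energy to electronic energy with zero-point energy at B3LYP-D3(BJ)/def2-SVP in the gas phase raises the barrier, counted from the separated molecules, by 1.7 kcal/mol.

The enthalpy of activation is the heat content of the saddle point minus that of the separated molecules, with zero-point and thermal energy counted in. I read a 17.3 kcal/mol barrier in enthalpy above the separated molecules at ωB97M-V/def2-TZVP//B3LYP-D3(BJ)/def2-SVP in the gas phase.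

The harmonic treatment brings a 30.9 kcal/mol barrier in free energy (harmonic, 1 atm) above the separated molecules at ωB97M-V/def2-TZVP//B3LYP-D3(BJ)/def2-SVP in the gas phase. Going from electronic energy to free energy (harmonic, 1 atm) at B3LYP-D3(BJ)/def2-SVP in the gas phase raises the barrier, counted from the separated molecules, by 14.7 kcal/mol.

Now the low modes. Their treatment gives a 31.5 kcal/mol barrier in free energy (low modes after Grimme, 1 atm) above the separated molecules at ωB97M-V/def2-TZVP//B3LYP-D3(BJ)/def2-SVP in the gas phase. Going from electronic energy to free energy (low modes after Grimme, 1 atm) at B3LYP-D3(BJ)/def2-SVP in the gas phase raises the barrier, counted from the separated molecules, by 15.3 kcal/mol.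

Now the standard state. The harmonic route arrives at a 29.0 kcal/mol barrier in free energy (harmonic, 1 M) above the separated molecules at ωB97M-V/def2-TZVP//B3LYP-D3(BJ)/def2-SVP in the gas phase. Going from electronic energy to free energy (harmonic, 1 M) at B3LYP-D3(BJ)/def2-SVP in the gas phase raises the barrier, counted from the separated molecules, by 12.8 kcal/mol. The route through the low modes arrives at a 29.7 kcal/mol barrier in free energy (low modes after Grimme, 1 M) above the separated molecules at ωB97M-V/def2-TZVP//B3LYP-D3(BJ)/def2-SVP in the gas phase. Going from electronic energy to free energy (low modes after Grimme, 1 M) at B3LYP-D3(BJ)/def2-SVP in the gas phase raises the barrier, counted from the separated molecules, by 13.5 kcal/mol.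

I keep the structures and swap the method. Level after level on the same structures (the saddle point and the minima on both sides, from B3LYP-D3(BJ)/def2-SVP), the barrier in electronic energy above the separated molecules in the gas phase reads 7.5 kcal/mol at B3LYP-D3(BJ)/def2-SVP, 6.9 kcal/mol at B3LYP-D3(BJ)/6-31G(d), 11.4 kcal/mol at B3LYP-D3(BJ)/def2-TZVP, 8.7 kcal/mol at PBE0-D3(BJ)/def2-TZVP and 16.2 kcal/mol at ωB97M-V/def2-TZVP.

I take the shifts one at a time. With B3LYP-D3(BJ)/def2-SVP as the reference, B3LYP-D3(BJ)/6-31G(d)//B3LYP-D3(BJ)/def2-SVP moves the barrier, counted from the separated molecules, by no more than 0.6 kcal/mol, in electronic energy in the gas phase: the two values count as about the same. Then, with B3LYP-D3(BJ)/def2-SVP as the reference, B3LYP-D3(BJ)/def2-TZVP//B3LYP-D3(BJ)/def2-SVP gives a barrier, counted from the separated molecules, that is 3.9 kcal/mol higher, in electronic energy in the gas phase. And with B3LYP-D3(BJ)/def2-SVP as the reference, PBE0-D3(BJ)/def2-TZVP//B3LYP-D3(BJ)/def2-SVP gives a barrier, counted from the separated molecules, that is 1.2 kcal/mol higher, in electronic energy in the gas phase.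

Where does the step lead? The two sides show a -49.2 kcal/mol reaction energy in electronic energy between the separate, relaxed molecules of the two sides at ωB97M-V/def2-TZVP//B3LYP-D3(BJ)/def2-SVP in the gas phase. The blind forecast of -37.0 kcal/mol for the reaction energy in electronic energy between the separate, relaxed molecules of the two sides at ωB97M-V/def2-TZVP//B3LYP-D3(BJ)/def2-SVP in the gas phase proved 12.2 kcal/mol too high. The path has a -43.8 kcal/mol reaction energy in electronic energy between the minima at the two ends of the path at ωB97M-V/def2-TZVP//B3LYP-D3(BJ)/def2-SVP in the gas phase. The geometry's method has a -39.6 kcal/mol reaction energy in electronic energy between the minima at the two ends of the path at B3LYP-D3(BJ)/def2-SVP in the gas phase.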